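How far along its path does the saddle point of this step lie, and does the step go with its class?

Let us begin at the reactant end of the path, where no bond has started to change, and write the whole step down: `FC(F)(F)[C:5]#[N+:6][S-:4].C[CH:1]=[O:9]>>C[C@@H:1]1[S:4][N:6]=[C:5](C(F)(F)F)[O:9]1`.

The step drawn here, read from left to right, is a 1,3-dipolar cycloaddition of a nitrile sulfide to a carbonyl group.

At the reactant end there are two partners, and each has exactly the bonds drawn for it. One partner is `FC(F)(F)[C:5]#[N+:6][S-:4]`. Read it along the chain: a trifluoromethyl group sits on C5, C5 is triply bonded to N6, and N6 is singly bonded to S4. N6 carries a formal positive charge and S4 a formal negative charge. S4 has no other neighbour, and C5 has only the carbon of the trifluoromethyl group besides N6. The reacting unit therefore runs over three atoms, with C5 and S4 as its two ends and N6 in the middle.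

The other partner is `C[CH:1]=[O:9]`, acetaldehyde. C1 and O9 make up its carbonyl group, joined by a double bond. C1 bears a methyl group and a hydrogen, and O9 bears nothing further.

Now compare the two sides of the arrow, atom by atom. C5 and O9 share no bond on the left and a single bond on the right, so the new bond C5-O9 forms. S4 and C1 are also unconnected on the left, and the new bond S4-C1 forms in the same step. O9-C1 drops to a single bond. C5-N6, drawn triple on the left, is drawn double on the right. No bond breaks as drawn.

The product is `C[C@H:1]1[O:9][C:5](C(F)(F)F)=[N:6][S:4]1`, and its ring holds five atoms. Walk round it: C1 to S4, S4 to N6, N6 to C5, C5 to O9, and O9 back to C1. The substituents stay on the atoms that carried them. The trifluoromethyl group remains on C5, which now has O9 and N6 as its ring neighbours. The methyl group and the hydrogen remain on C1, which now has S4 and O9 as its ring neighbours and is drawn with a defined configuration. N6 and S4 carry no formal charge in the product.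

At B3LYP-D3(BJ)/def2-SVP in the gas phase: electronic energies, counted from the complex of the two partners; a bond's progress is the share made of its change in Wiberg bond order between the path's two ends.

The step has a barrier of 9.8 kcal/mol and a reaction energy of -31.3 kcal/mol.

At the saddle point C5-O9 measures 1.94 Å (bond order 0.31) and S4-C1 measures 2.70 Å (bond order 0.29).

At the saddle point the two forming bonds have come 30% of their way on the mean; its class, 56 steps computed alike, has a median of 32%, with eight of ten from 29% to 34%: this step lies at the lower edge of that span, within a point of its end.

Halved at the median of their reaction energies, -23.5 kcal/mol, these steps show a median of 31% at the saddle points of the more downhill half and of 32% in the other half: within a point of each other: in this class the two halves do not part; this step is of the more downhill half.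

Three classes computed alike, in the order of their median reaction energies, each with that median and with the median of how far the bonds have come at its saddle points: an allylboration of an aldehyde, 88 steps: -35.9 kcal/mol, 38%; this step's class, 56 steps: -23.5 kcal/mol, 32%; a 1,3-silyl shift of an allylsilane, 146 steps: +4.1 kcal/mol, 51%.

On a next step of this step's class allow for 3 points to either side of the class's median: eight of ten or more of its steps lie within that. With the geometries unchanged, a better level, ωB97M-V/def2-TZVP, gives this step a reaction energy of -42.4 kcal/mol. At ωB97M-V/def2-TZVP the median reaction energy for this step's class would be about -36 kcal/mol in place of -23.5 kcal/mol.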